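Student: What happens between these two molecules, and how far does the barrier of this step move from one kind of calculation to another?

Tutor: Start with the drawing and with what sits on the reacting atoms: `O=Cc1cccc([C:1]#[N+:6][S-:8])c1.N#C[C:7]#[C:5]C#N>>N#C[c:7]1[c:1](-c2cccc(C=O)c2)[n:6][s:8][c:5]1C#N`. The step drawn here, read from left to right, is a 1,3-dipolar cycloaddition of a nitrile sulfide to an alkyne. In the nitrile sulfide `O=Cc1cccc([C:1]#[N+:6][S-:8])c1`, C1 bears a benzene ring and is joined by a triple bond to N6, which carries the formal positive charge. S8 stands at the end of the chain, bound to N6, and carries the formal negative charge. Nothing stands on S8 beyond N6, and nothing stands on N6 beyond C1 and S8. The benzene ring has an aldehyde group meta to the ring carbon bound to C1, and no bond of that aldehyde group changes in this step. The alkyne `N#C[C:7]#[C:5]C#N` has the triple bond C7-C5, and a cyano group sits directly on each of these two carbons. The alkyne has no hydrogen, and its two ends are alike as drawn. Two bonds form in this step. C1-C7 joins the carbon end of the nitrile sulfide to one alkyne carbon, and S8-C5 joins its sulfur end to the other. C1-N6 and C7-C5 are triple bonds in the reactants and ring bonds in the product. The product `N#C[c:5]1[s:8][n:6][c:1](-c2cccc(C=O)c2)[c:7]1C#N` holds a new five-membered isothiazole ring. In it, C1 bears the benzene ring with its aldehyde group, C7 and C5 each bear a cyano group, S8 is bound to C5 as well as N6, and the formal charges on N6 and S8 are gone.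

Both barriers are electronic energies in the gas phase, counted from the complex of the two partners, on geometries from B3LYP-D3(BJ)/def2-SVP. Counted from the separated molecules this step's barrier at B3LYP-D3(BJ)/def2-SVP is 1.8 kcal/mol: the two first bind to a complex 7.7 kcal/mol below them, and it is from that complex that the climb to the saddle point starts; so the barriers here count from it. One caution: in a basis of this size each partner borrows the other's basis functions once the two are close, which lowers the complex and the transition state by a few kcal/mol against the separated molecules (basis-set superposition). This step's barrier reads 9.5 kcal/mol at B3LYP-D3(BJ)/def2-SVP and 9.0 kcal/mol at B3LYP-D3(BJ)/def2-TZVP, a move by -0.5 kcal/mol. Over 363 steps of the class, computed alike, that change has a median of +0.5 kcal/mol; its middle eight tenths run from -0.4 kcal/mol to +1.0 kcal/mol: this step lies under the lower end of that span. Between B3LYP-D3(BJ)/def2-SVP and B3LYP-D3(BJ)/def2-TZVP the class's median move is small, +0.5 kcal/mol: on a next step of this class computed alike it is the allowance that counts: 0.9 kcal/mol around the barrier at B3LYP-D3(BJ)/def2-SVP with the median added, as in eight of ten or more of these steps. This step's own sum, 10.0 kcal/mol, misses its barrier at B3LYP-D3(BJ)/def2-TZVP by 1.0 kcal/mol: more than the allowance; with nothing added the two barriers lie 0.5 kcal/mol apart; this step is itself among the 363 steps counted.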